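For the reaction `c1(C(OC[CH:4]=[CH2:6])=O)cnc(Cl)cn1.[O-:7][N+:8]#[C:1]C1CCCCC1>>O(C(=O)c1ncc(Cl)nc1)C[C@H:4]1[CH2:6][C:1](=[N:8][O:7]1)C1CCCCC1`, what is the barrier, and how long are C6-C1 and C4-O7 at the saddle point?

On seeing the structures, the forecaster pictured one transition state with both new bonds long. The forecaster saw the structures, the bonds that change, the method and the questions, but no number. It reasoned that C6-C1 would run ahead because the terminal methylene would be open and C1 would overlap well with the alkene. The forecaster expected C4-O7 to come behind, with the substituent on C4 and a slower oxygen end as its reasons.

The forecaster argued that the chief cost would be bending the linear nitrile oxide and partly losing its triple bond character. It judged that the acyloxymethyl substituent would change the barrier only slightly from that of a simple terminal alkene. It thought the chlorinated ring too remote to play a direct electronic role. The forecaster assumed that this polar ring and the ester group would hold the nitrile oxide by dipolar and dispersion contacts. It reasoned that part of this binding would be given up at the transition state, and that this would add to the barrier.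

The reaction is a cycloaddition of a nitrile oxide to a terminal alkene. The alkene carbons of the substrate are C4 and C6, and C6 is the terminal methylene. In the cyclohexyl nitrile oxide, C1 carries the cyclohexyl group and is bonded to N8, which is bonded to O7. Two bonds form, C6-C1 and C4-O7. The product holds a five-membered ring with one oxygen and one nitrogen.

How high does the barrier lie? Barriers count from the partners' complex, as gas-phase electronic energy. Behind the energies and coordinates stands OrbMol v2 (a neural network potential). The potential approximates ωB97M-V/def2-TZVPD. Geometries and energies both carry a correction from a small network taught on related steps at the potential's target DFT level. The calculation puts this step at an 18.2 kcal/mol barrier. The blind forecast of 17.0 kcal/mol for the barrier ended up 1.2 kcal/mol too low. The same step has a reaction energy that comes to -42.5 kcal/mol from one end of the path to the other. One arrangement and conformer of the partners was followed, and a lower one may exist.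

Now the bonds. Wiberg bond orders and charges were taken from GFN2-xTB. The product ring has C6-C1 measuring 1.51 Å at the product end and a C4-O7 distance of 1.44 Å at the path's product end. Among the bonds present in the reactants, the saddle point has a C6-C4 bond order of 1.68 at the saddle point, a C1-N8 bond order of 2.10 and an N8-O7 bond order of 1.36. For the two new bonds, the same structure has a C6-C1 bond order of 0.28 and a C4-O7 bond order of 0.20.

The new carbon-carbon bond spans a C6-C1 distance of 2.14 Å at the saddle. The guess of 2.21 Å for C6-C1 proved 0.07 Å too long. The new carbon-oxygen bond spans a C4-O7 distance of 2.27 Å in the transition structure. The forecast of 2.45 Å for C4-O7 lay 0.18 Å too long.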